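What does the step `C[C:2]1=[CH:7][C@@H:4](Cl)[O:1]1>>C[C:2](/[CH:7]=[CH:4]\Cl)=[O:1]` do to its bonds, and what margin belongs on the computed barrier of a further step of its class?

The step drawn here, read from left to right, is a four-electron ring opening of a 2H-oxete.

The one bond to break is O1-C4, and no pair of atoms gains a new bond. The reactant is a four-membered ring of O1, C2, C7 and C4, with a double bond between C2 and C7. C2 carries a methyl group, C7 a hydrogen, and C4, the stereocentre, a hydrogen and a chlorine. O1-C2 rises to a double bond, C7-C4 rises to a double bond, and C2-C7 drops to a single bond. The product is an open-chain enone: C2 is a ketone carbon between the methyl group and C7, O1 is its carbonyl oxygen, and the chlorine on C4 stands cis to C2 across C7-C4.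

No structure was relaxed in a solvent model: each such model acts on the gas-phase geometries as they are; all barriers rest on electronic energies from B3LYP-D3(BJ)/def2-SVP; every barrier is taken from the reactant at its lowest located minimum. From the gas phase to a conductor-like polarizable continuum model of acetonitrile this step's barrier goes from 31.3 kcal/mol to 30.3 kcal/mol; that makes a shift of -1.0 kcal/mol. In the class as counted, 318 steps, the shifts centre on a median of -1.7 kcal/mol, with eight of ten inside -2.4 kcal/mol to -0.8 kcal/mol; this step, itself counted, lies within that span. For a further step that belongs to this class, the estimate of the barrier in the conductor-like model of acetonitrile is the value in the gas phase less 1.7 kcal/mol, in most cases within 0.9 kcal/mol, the span's greatest distance from the median; no error of a continuum model is in that margin, only the spread of the shift; the margin of this class is larger than half of its median shift (0.9 kcal/mol against 1.7 kcal/mol): in eight of ten counted steps the barrier shifts the same way, by -2.4 kcal/mol at one end and -0.8 kcal/mol at the other. Taking this step as the case, 31.3 kcal/mol less 1.7 kcal/mol is 29.6 kcal/mol; in the conductor-like model of acetonitrile the calculation finds 30.3 kcal/mol; the two lie 0.7 kcal/mol apart, inside the margin; with nothing taken off the gap would be 1.0 kcal/mol.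

How often such an estimate holds was counted on some computed cases of the class; for further cases it may hold less often.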